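`CC[c:2]1[nH][n:6][c:4](C)[cH:7]1`

Let us take this one slowly, and start with the bonds. One new bond has to be made: C2-N6 forms. As drawn, nothing is broken outright; the other changes are shifts of bond order inside the ring.

Here is the starting material, `CC[c:2]1[nH][n:6][c:4](C)[cH:7]1`. You see a five-membered ring with two neighbouring nitrogen atoms. One of them carries a hydrogen and is bonded to C2; the other is N6, which is bonded to C4. C2 bears the ethyl group, C4 bears the methyl group, and C7 sits between C2 and C4 with its one hydrogen.

Now the product, `CC[C:2]12N[N:6]1[C:4](C)=[CH:7]2`. What has happened? C2 and N6, which both hold the hydrogen-bearing nitrogen as a neighbour, are now joined directly. So a three-membered ring closes, made of C2, that nitrogen and N6. The same new bond cuts the old ring into a second, four-membered ring of C2, N6, C4 and C7. The two small rings share the C2-N6 edge. Look at the carbon side as well. In the product C2 has four single bonds, so C2-C7 drops to a single bond. C4-C7 rises to a double bond. C4-N6 drops to a single bond.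

That leaves you with questions that the drawings alone leave open. How high is the climb? Where on the way does the top lie? How long is C2-N6 there, and how long is it near the product end?

Two conventions, then we walk. On energies: unless something else is named, an energy here is an electronic energy at B3LYP-D3(BJ)/def2-SVP in the gas phase, and a barrier is counted from the minimum at the reactant end of the path. On bonding: bond orders are Wiberg bond orders in the IAO basis.

Does the path pause anywhere? The calculation finds that the path has a single stage.

Now follow the one distance that matters, from C2 across to N6, and stop at the top of the profile. The calculation finds that at 23% of the stretch of the path in which the bonds change the electronic energy at B3LYP-D3(BJ)/def2-SVP in the gas phase is 107.1 kcal/mol above the minimum at the reactant end of the path, with C2-N6 at 1.90 Å (bond order 0.46). Is that the saddle point itself? Yes: the transition state comes at 23% of the stretch of the path in which the bonds change. And how does that place rank? In the calculation, judged by how far the bond changes have come, the transition state is early.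

When does the new bond pass its midpoint? According to the calculation, C2-N6 reaches half of its change at 31% of the stretch of the path in which the bonds change.

Keep your eye on the same pair of atoms and go on toward the bicyclic end, where the three-membered ring is about to be complete. The calculation shows that at 93% of the stretch of the path in which the bonds change the electronic energy at B3LYP-D3(BJ)/def2-SVP in the gas phase is 91.3 kcal/mol above the minimum at the reactant end of the path, with C2-N6 at 1.57 Å (bond order 0.88).

So how high is the climb, stated as a barrier? Along this path the calculation gives a barrier of 107.1 kcal/mol in electronic energy above the minimum at the reactant end of the path at B3LYP-D3(BJ)/def2-SVP in the gas phase. On the same geometries, the second method gives a barrier of 101.4 kcal/mol in electronic energy above the minimum at the reactant end of the path at ωB97M-V/def2-TZVP//B3LYP-D3(BJ)/def2-SVP in the gas phase.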